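Question: by which paths can the two molecules below add to each other, and what barrier does each path show?

One molecule is the diene `N#C[c:5]1[cH:2][cH:9]o[cH:8]1`. Its cyano group sits on C5. C8 stands next to C5 and is bonded to the ring oxygen; C2 stands on the other side of C5, and C9 is bonded to C2 and to the same oxygen. The other molecule is `O=C/[CH:3]=[CH:6]/c1ccco1`, with the formyl group on C3, a furan ring on C6, and C3-C6 drawn as a double bond.

The two ends of the diene, C8 and C9, each take one carbon of C3-C6, and there are two ways to pair them. In the para pairing, C9-C3 and C8-C6 form, as drawn in `N#C[c:5]1[cH:2][cH:9]o[cH:8]1.O=C/[CH:3]=[CH:6]/c1ccco1>>N#C[C:5]1=[CH:2][C@@H:9]2O[C@H:8]1[C@@H:6](c1ccco1)[C@@H:3]2C=O`. In the meta pairing, C9-C6 and C8-C3 form, as drawn in `N#C[c:5]1[cH:2][cH:9]o[cH:8]1.O=C/[CH:3]=[CH:6]/c1ccco1>>N#C[C:5]1=[CH:2][C@@H:9]2O[C@H:8]1[C@H:3](C=O)[C@H:6]2c1ccco1`. In either product C2-C5 rises to a double bond, while C9-C2, C5-C8 and C3-C6 drop to single bonds. Each pairing also goes by two names, endo and exo, with formyl as the reference group. Four paths start from the same two molecules: endo para, endo meta, exo para and exo meta. At each transition state the reacting atoms form a ring of six atoms.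

How far have the two new bonds come at each transition state, how high is each barrier, and do the two para paths differ from each other?

For the numbers that come now, unless something else is named, an energy here is an electronic energy at ωB97M-V/def2-TZVP on geometries from B3LYP-D3(BJ)/def2-SVP in the gas phase and a barrier is counted from the separated molecules. Bond orders are Wiberg bond orders in the IAO basis, at B3LYP-D3(BJ)/def2-SVP.

Take the endo para path. Its saddle point has C9-C3 at 2.32 Å and C8-C6 at 1.89 Å at the transition state of the endo para path. Of the two new bonds, C9-C3 stands at 36% of its change in bond order, and C8-C6 stands at 62% of its change in bond order. The calculation gives a barrier on the endo para path of 22.4 kcal/mol in electronic energy above the separated molecules at ωB97M-V/def2-TZVP//B3LYP-D3(BJ)/def2-SVP in the gas phase.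

Turning to the endo meta path, the saddle point has C9-C6 at 2.06 Å and C8-C3 at 2.08 Å at the transition state of the endo meta path. Here C9-C6 stands at 51% of its change in bond order, and C8-C3 stands at 51% of its change in bond order. The computed energy of this saddle point comes to a barrier on the endo meta path of 22.8 kcal/mol in electronic energy above the separated molecules at ωB97M-V/def2-TZVP//B3LYP-D3(BJ)/def2-SVP in the gas phase.

On the exo para path the optimised structure has C9-C3 at 2.31 Å and C8-C6 at 1.92 Å at the transition state of the exo para path. Here C9-C3 stands at 36% of its change in bond order, and C8-C6 stands at 59% of its change in bond order. For its energy, the saddle point comes to a barrier on the exo para path of 22.1 kcal/mol in electronic energy above the separated molecules at ωB97M-V/def2-TZVP//B3LYP-D3(BJ)/def2-SVP in the gas phase.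

That leaves the exo meta path, whose saddle point has C9-C6 at 2.36 Å and C8-C3 at 1.86 Å at the transition state of the exo meta path. Here C9-C6 stands at 34% of its change in bond order, and C8-C3 stands at 64% of its change in bond order. Its energy comes to a barrier on the exo meta path of 23.7 kcal/mol in electronic energy above the separated molecules at ωB97M-V/def2-TZVP//B3LYP-D3(BJ)/def2-SVP in the gas phase.

Within the para pairing the two shapes now stand side by side. The barrier in electronic energy above the separated molecules at ωB97M-V/def2-TZVP//B3LYP-D3(BJ)/def2-SVP in the gas phase of the endo para path and that of the exo para path lie 0.3 kcal/mol apart, which counts as about the same. The exo para path and the endo para path lie too close to name a winner.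

Between the two exo paths, the barrier in electronic energy above the separated molecules at ωB97M-V/def2-TZVP//B3LYP-D3(BJ)/def2-SVP in the gas phase on the exo para path, 22.1 kcal/mol, is lower than that on the exo meta path, 23.7 kcal/mol. Between the two meta paths, the barrier in electronic energy above the separated molecules at ωB97M-V/def2-TZVP//B3LYP-D3(BJ)/def2-SVP in the gas phase on the endo meta path, 22.8 kcal/mol, and that on the exo meta path, 23.7 kcal/mol, are about the same. For the exo para and endo meta paths, the barrier in electronic energy above the separated molecules at ωB97M-V/def2-TZVP//B3LYP-D3(BJ)/def2-SVP in the gas phase of the exo para path and that of the endo meta path lie 0.7 kcal/mol apart, which counts as about the same. The series as a whole shows a range of 1.6 kcal/mol between the lowest and the highest value of the barrier in electronic energy above the separated molecules at ωB97M-V/def2-TZVP//B3LYP-D3(BJ)/def2-SVP in the gas phase in the series.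

Turning to the products, in rising order of the reaction energy in electronic energy between the separate, relaxed molecules of the two sides at ωB97M-V/def2-TZVP//B3LYP-D3(BJ)/def2-SVP in the gas phase: the exo meta path, -8.0 kcal/mol, and the exo para path, -7.9 kcal/mol, about the same; the endo para path, -6.8 kcal/mol, and the endo meta path, -6.5 kcal/mol, about the same.

Which new bond has come further at each saddle point? At the transition state of the endo para path, C8-C6 is further along than C9-C3, and at the transition state of the exo para path, C8-C6 is further along than C9-C3. At the transition state of the exo meta path, C8-C3 is further along than C9-C6. On the endo meta path the two distances stand side by side: C9-C6 at the transition state of the endo meta path, 2.06 Å, and C8-C3, 2.08 Å, are about the same.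

Where along each path does the saddle point stand? The transition state is central in all four paths.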